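`O=C(O)[CH:9]1[NH:8][C:7](=O)[CH:3]1O`

The bonds at stake are C3-C7, C9-N8, C3-C9 and N8-C7, all four of them in the ring of the reactant: `O=C(O)[CH:9]1[NH:8][C:7](=O)[CH:3]1O>>O=C(O)/[CH:9]=[CH:3]\O.O=[C:7]=[NH:8]`. What is called its class here: steps of two public data sets, computed anew, whose bonds form, break and change in order between the same elements and in the same pattern as this one's.

The reactant is a beta-lactam, a cyclic amide built on a four-membered ring of three carbons and one nitrogen. Going round the ring, C7 is the amide carbonyl carbon, with a doubly bonded oxygen and no hydrogen. N8 stands next to it and carries one hydrogen. C9 is joined to N8 and bears a carboxylic acid group and one hydrogen. C3 lies between C9 and C7 and bears a hydroxyl group and one hydrogen. The drawing gives no configuration at C3 or C9. No further reagent stands in the equation: one molecule gives two.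

Two bonds of the ring break in this step, C3-C7 and C9-N8, and these two share no atom. At the saddle point the reacting atoms C3, C7, N8 and C9 form a ring of four atoms. No hydrogen moves, and every substituent stays on its atom. The ring is gone and two molecules stand in its place. One is an enol carrying a carboxylic acid group: C3-C9 rises to a double bond, drawn with the acid group and the hydroxyl group on the same side. The other is isocyanic acid: N8-C7 rises to a double bond, and C7 now has double bonds to both N8 and its oxygen.

Counted from the minimum at the reactant end of the path: electronic energies, gas phase, geometries from B3LYP-D3(BJ)/def2-SVP throughout. This step's barrier reads 54.3 kcal/mol at M06-2X/def2-TZVP and 53.8 kcal/mol at ωB97M-V/def2-TZVP, a move by -0.5 kcal/mol. For that change the class's median is +0.6 kcal/mol over 85 steps computed alike; eight of ten lie between -0.3 kcal/mol and +1.7 kcal/mol; this step lies under the lower end of that span. A next step of this class computed alike: its barrier at M06-2X/def2-TZVP plus the class's median, give or take 1.1 kcal/mol, is what to expect at ωB97M-V/def2-TZVP: it held in eight of ten or more of these steps. For this step the sum is 54.9 kcal/mol and the barrier at ωB97M-V/def2-TZVP 53.8 kcal/mol: 1.1 kcal/mol apart, within the allowance; that allowance is the span's longer side: a step can lie beyond the nearer end of the span and within the allowance; with nothing added the two barriers lie 0.5 kcal/mol apart; this step is one of the 85 steps counted.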